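The drawn structures come first: `c1cc(-c2cc(-c3cn(-c4ccccc4)nc3-c3ccc(F)cc3)[nH:4][c:8](n2)=[S:1])ccc1N.C[OH:9]>>c1cc(N)ccc1-c1n[c:8]([n:4]c(-c2c(nn(c2)-c2ccccc2)-c2ccc(cc2)F)c1)[SH:1].C[OH:9]`. On the left stands a ring with two nitrogens, N4 and a second one, both bonded to C8. N4 bears H4, and C8 is double-bonded to S1. The ring carbon beside N4 carries a pyrazole ring, which has a phenyl group on one nitrogen and a fluorophenyl group on a carbon. Elsewhere the ring carries an aminophenyl group. The other molecule on the left is methanol, with H9 on O9.

Which bonds change between the two sides? S1-H9 and H4-O9 form. N4-H4 and H9-O9 break. C8-S1 turns into a single bond. On the right N4 no longer bears a hydrogen, S1 bears the former H9, and the methanol oxygen O9 bears the former H4.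

What happens here is a proton shift from a nitrogen to the sulfur of the thiocarbonyl group beside it, with methanol carrying the proton.

How high should the barrier be? The forecaster was shown the structures, the changing bonds, the method and what was asked, but no number. The forecaster pictured the alcohol bridging N4 and S1 in a cyclic array of N4, H4, O9, H9, S1 and C8. It judged this relay to be easier than a direct shift. The forecaster reasoned that the large sulfur atom and the long carbon-sulfur bond would widen the ring and allow fairly straight proton transfers. The forecaster thought that soft, polarisable sulfur and an acidic nitrogen should help. The forecaster expected charge separation in the gas phase to cost energy. The forecaster then guessed a figure for the barrier from these points.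

What should the two bonds at N4 and S1 look like at the transition state? The forecaster reasoned that sulfur would be a weak partner for a hard proton and that a sulfur-hydrogen bond would be intrinsically long. It expected S1-H9 to remain stretched beside a normal thiol bond. The forecaster expected the acidic N4-H4 bond to be elongated, with the proton roughly shared between nitrogen and oxygen.

The source of structures and energies is the neural network potential OrbMol v2. The potential was fitted to ωB97M-V/def2-TZVPD. A small network taught on related steps at the potential's target DFT level corrected the electronic energies. Barriers count from the two partners' complex, as gas-phase electronic energy.

What does the calculation say on the height? For this step it gives a 15.2 kcal/mol barrier. The blind guess of 14.0 kcal/mol for the barrier lies 1.2 kcal/mol under the calculated value. Only one starting arrangement and conformer of the partners was followed.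

How do the two sides compare in energy? This step has a reaction energy of -0.3 kcal/mol from start to end of the path, the products lying together as one complex.

What happens around the methanol oxygen? The optimised structures have H9-O9 of length 0.98 Å at the start of the path and H9-O9 at 1.25 Å in the transition structure. The second bond at O9 shows H4-O9 at 1.19 Å in the transition state and H4-O9 at 0.98 Å at the product end of the path.

How far have the bonds changed at the saddle point? Wiberg bond orders were taken from GFN2-xTB. The two forming bonds carry a bond order of 0.46 for S1-H9 at the saddle and a bond order of 0.46 for H4-O9. The two breaking bonds carry a bond order of 0.41 for N4-H4 and a bond order of 0.43 for H9-O9. The thiocarbonyl bond has a bond order of 1.23 for C8-S1.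

How far does S1 lie from H9? Computed distances are S1-H9 at 1.34 Å at the path's product end and S1-H9 at 1.61 Å at the saddle point. The guess of 1.60 Å for S1-H9 is 0.01 Å shorter than the calculated value.

And the bond from nitrogen to its proton? The calculation places N4-H4 at 1.02 Å at the path's start and N4-H4 at 1.29 Å in the transition structure. The forecast of 1.28 Å for N4-H4 is 0.01 Å shorter than the calculated value. Electronic energies include no zero-point energy, and a hydrogen moves in this step.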